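In `COC(=O)C[NH2+:4][BH3-:5].CC(C)[CH:8]=[O:6]>>COC(=O)C[NH:4][BH2:5].CC(C)[CH2:8][OH:6]`, H4-O6 and H5-C8 are the bonds you have to make, and H4-N4 and B5-H5 are the bonds you have to break. The step drawn here, read from left to right, is a transfer of two hydrogens from an amine borane to a carbonyl group.

What do you have on the left? One partner is the amine borane `COC(=O)C[NH2+:4][BH3-:5]`. N4 carries four groups as drawn: H4, a second hydrogen, B5 and a methylene carbon, and that methylene carbon is joined to the ester group. B5 carries H5, two further hydrogens and N4. The drawing gives N4 a formal positive charge and B5 a formal negative charge. The other partner is the aldehyde `CC(C)[CH:8]=[O:6]`. C8 bears one hydrogen and an isopropyl group, and it is doubly bonded to O6, which carries nothing else. The ester group and the isopropyl group hold no labelled atom anywhere in the reaction.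

Where does each named hydrogen go? H5 sits on boron and ends on carbon, at C8. H4 sits on nitrogen and ends on oxygen, at O6. You can see that each hydrogen starts on an atom of the amine borane and ends on an atom of the aldehyde group. The C8-O6 bond drops to a single bond.

What is new on the right? The alcohol `CC(C)[CH2:8][OH:6]` has two hydrogens on C8, H5 among them, and the former H4 on O6. In `COC(=O)C[NH:4][BH2:5]`, N4 bears one hydrogen, B5 bears two, and the drawing puts a formal charge on neither atom. The line between B5 and N4 is drawn single on both sides of the arrow.

On geometries from B3LYP-D3(BJ)/def2-SVP throughout: electronic energies in the gas phase, with barriers from the complex of the two partners. Counted from the separated molecules this step's barrier at B3LYP-D3(BJ)/def2-SVP is negative, -1.3 kcal/mol: the two first bind to a complex 12.8 kcal/mol below them, and the saddle point still lies below where they started; so the barriers here count from that complex. Keep basis-set superposition in mind: with a double-zeta basis, partners that sit close use each other's basis functions, so the complex and the saddle point both come out a few kcal/mol too low relative to the separated molecules. This step's barrier reads 11.5 kcal/mol at B3LYP-D3(BJ)/def2-SVP and 12.9 kcal/mol at B3LYP-D3(BJ)/def2-TZVP, a move by +1.4 kcal/mol. Over 155 steps of the class, computed alike, that change has a median of +1.4 kcal/mol; its middle eight tenths run from +0.7 kcal/mol to +1.9 kcal/mol: this step lies inside that span. A next step of this class computed alike: its barrier at B3LYP-D3(BJ)/def2-SVP plus the class's median, give or take 0.7 kcal/mol, is what to expect at B3LYP-D3(BJ)/def2-TZVP: it held in eight of ten or more of these steps. For this step the sum is 12.9 kcal/mol and the barrier at B3LYP-D3(BJ)/def2-TZVP 12.9 kcal/mol: 0.0 kcal/mol apart, within the allowance; with nothing added the two barriers lie 1.4 kcal/mol apart; this step is itself among the 155 steps counted.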